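Look at the two molecules as drawn before you think about any energy. The first is `Cl/[CH:9]=[CH:4]/[CH:7]=[CH2:5]`, a chain of four carbons, C5, C7, C4 and C9, with a chlorine on C9 and a plain methylene end at C5. The second is `O=C1CCC[C:2](Cl)=[CH:1]1`, a six-membered carbon ring that holds a carbonyl group. C1 sits next to that carbonyl carbon, and C2 bears a chlorine of its own.

What has to happen to reach `O=C1CCC[C@@:2]2(Cl)[CH2:5][CH:7]=[CH:4][C@@H:9](Cl)[C@@H:1]12`? Read it off the labels. C5-C2 forms and C9-C1 forms. Inside the chain, C5-C7 drops to a single bond and C4-C9 drops to a single bond, while C7-C4 rises to a double bond. In the ring partner, C2-C1 drops to a single bond. The product has two six-membered rings that share C1 and C2, a chlorine on C2 and a chlorine on C9.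

And the saddle point? There the reacting atoms form a ring of six atoms, and the approach is endo. Its geometry, like those of the minima on both sides, was optimised at B3LYP-D3(BJ)/def2-SVP in the gas phase; every other level you will hear about is a single point on those geometries.

Now the questions that remain open. How high is the barrier at the geometry's own level? What do the other levels give for the same saddle point? By how much does each of them differ from the first?

You need a convention before any energy: barriers are counted from the separated molecules; unless something else is named they are given in electronic energy, in the gas phase, at B3LYP-D3(BJ)/def2-SVP.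

Start with the geometry's own level, where the calculation finds a 17.8 kcal/mol barrier in electronic energy above the separated molecules at B3LYP-D3(BJ)/def2-SVP in the gas phase. Next on our round comes a 31.3 kcal/mol barrier in electronic energy above the separated molecules at B3LYP/def2-SVP//B3LYP-D3(BJ)/def2-SVP in the gas phase. Turn to another name, and you meet a 25.5 kcal/mol barrier in electronic energy above the separated molecules at M06-2X/def2-TZVP//B3LYP-D3(BJ)/def2-SVP in the gas phase. Then there is a 25.7 kcal/mol barrier in electronic energy above the separated molecules at ωB97M-V/def2-TZVP//B3LYP-D3(BJ)/def2-SVP in the gas phase. The round of barriers closes with a 24.8 kcal/mol barrier in electronic energy above the separated molecules at ωB97X-D/6-311+G(d,p)//B3LYP-D3(BJ)/def2-SVP in the gas phase.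

What about the energy of the whole reaction? At the geometry's own level the computed value is a reaction energy of -39.9 kcal/mol in electronic energy between the separate, relaxed molecules of the two sides at B3LYP-D3(BJ)/def2-SVP in the gas phase. The second level has a reaction energy of -26.1 kcal/mol in electronic energy between the separate, relaxed molecules of the two sides at B3LYP/def2-SVP//B3LYP-D3(BJ)/def2-SVP in the gas phase. You then find a reaction energy of -36.6 kcal/mol in electronic energy between the separate, relaxed molecules of the two sides at M06-2X/def2-TZVP//B3LYP-D3(BJ)/def2-SVP in the gas phase. After it stands a reaction energy of -40.0 kcal/mol in electronic energy between the separate, relaxed molecules of the two sides at ωB97M-V/def2-TZVP//B3LYP-D3(BJ)/def2-SVP in the gas phase, and finally a reaction energy of -40.5 kcal/mol in electronic energy between the separate, relaxed molecules of the two sides at ωB97X-D/6-311+G(d,p)//B3LYP-D3(BJ)/def2-SVP in the gas phase.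

Now the shifts of the barrier, in the same order of levels. Going from B3LYP-D3(BJ)/def2-SVP to B3LYP/def2-SVP//B3LYP-D3(BJ)/def2-SVP, in electronic energy in the gas phase, raises the barrier, counted from the separated molecules, by 13.5 kcal/mol. Going from B3LYP-D3(BJ)/def2-SVP to M06-2X/def2-TZVP//B3LYP-D3(BJ)/def2-SVP, in electronic energy in the gas phase, raises the barrier, counted from the separated molecules, by 7.7 kcal/mol. Going from B3LYP-D3(BJ)/def2-SVP to ωB97M-V/def2-TZVP//B3LYP-D3(BJ)/def2-SVP, in electronic energy in the gas phase, raises the barrier, counted from the separated molecules, by 7.9 kcal/mol. Going from B3LYP-D3(BJ)/def2-SVP to ωB97X-D/6-311+G(d,p)//B3LYP-D3(BJ)/def2-SVP, in electronic energy in the gas phase, raises the barrier, counted from the separated molecules, by 7.0 kcal/mol.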